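`C/[CH:3]=[N+:2](/C)[O-:5].CCC[C:7]#[N:6]`

Two bonds have to be made, C3-N6 and O5-C7, and the reaction as drawn is `C/[CH:3]=[N+:2](/C)[O-:5].CCC[C:7]#[N:6]>>CCC[C:7]1=[N:6][C@@H:3](C)[N:2](C)[O:5]1`. As drawn, from left to right, this step is a 1,3-dipolar cycloaddition of a nitrone to a cyano group. The nitrone reacts through three atoms in a row, C3, N2 and O5. C3 carries one hydrogen and a methyl group and is double-bonded to N2. N2 carries a second methyl group and a positive formal charge, and O5, bonded to N2 alone, carries the negative one. The partner is a nitrile with a straight propyl chain on C7 and a triple bond from C7 to N6, a terminal nitrogen with nothing else on it. The C3-N2 bond drops to a single bond, and N6-C7 drops to a double bond. In the product the atoms run O5, C7, N6, C3, N2 and back to O5 as a closed ring, and neither N2 nor O5 carries a formal charge. C3 becomes a stereocentre, bearing hydrogen, methyl, N2 and N6, and the product is drawn as one configuration. All barriers rest on electronic energies from B3LYP-D3(BJ)/def2-SVP; a solvent model enters by single points alone, on the geometries optimised in the gas phase; as its zero a barrier has the separated molecules. This step's barrier is 10.0 kcal/mol in the gas phase and 15.8 kcal/mol in a conductor-like polarizable continuum model of acetonitrile, a shift of +5.8 kcal/mol with the change of medium. With 56 steps of this class counted, the median shift of the barrier is +4.1 kcal/mol; eight of ten lie between +1.6 kcal/mol and +6.2 kcal/mol; this step belongs to those counted and lies within that span. When a further step of the class is taken up, the estimate of the barrier in the conductor-like model of acetonitrile is the value in the gas phase plus 4.1 kcal/mol, plus or minus 2.5 kcal/mol, the span's greatest distance from the median; that margin is on the change of medium alone; more than half of the median shift is margin here (2.5 kcal/mol of 4.1 kcal/mol): the direction carries to a further step, the size much less so. With this step's own numbers the rule reads 10.0 kcal/mol plus 4.1 kcal/mol, or 14.1 kcal/mol; computed in the conductor-like model of acetonitrile, the barrier is 15.8 kcal/mol, a distance of 1.7 kcal/mol, inside the margin; with nothing added the gap would be 5.8 kcal/mol.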